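On seeing `C[S:6]C.C[C@H:3](c1ccccc1)[Br:7]>>C[S+:6](C)[C@@H:3](C)c1ccccc1.[Br-:7]`, the forecaster reasoned that S6 should approach C3 from the side opposite Br7. As drawn, from left to right, this step is a bimolecular alkylation of a sulfide by an alkyl halide to a sulfonium salt. Partner A is `C[S:6]C`, which bears S6, and partner B is `C[C@@H:3]([Br:7])c1ccccc1`, which bears C3 and Br7. S6 carries two methyl groups and no formal charge, and C3 carries a methyl group, a phenyl group, a hydrogen and Br7. S6-C3 forms and C3-Br7 breaks in the same step, so two neutral molecules on the left give a sulfonium cation and a bromide anion on the right.

The forecaster reasoned that charge would arise from neutral molecules in this step. A polar medium should therefore favour the transition state over the separated reactants and pull the barrier down. The phenyl group on C3 was expected to support a partially cationic carbon at the transition state by conjugation. The forecaster argued that a nucleophile should meet resistance at a carbon already bearing two substituents. The forecaster judged that the sulfide should be a moderately good nucleophile and the bromide a good leaving group. The forecaster concluded that these effects should combine into one definite barrier. The forecaster thought that a carbon bearing a phenyl group should tolerate strong stretching of C3-Br7 at the transition state. The forming S6-C3 bond was expected to be long at that point too, well beyond its final value. The two bonds were expected to come out equal in length. With neutral reactants and ionic products, the transition state should be neither very early nor very late. The forecaster concluded that it should be central.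

For the energies, the level is ωB97M-V/def2-TZVP//B3LYP-D3(BJ)/ma-def2-SVP (with p functions on hydrogen) in a conductor-like polarizable continuum model of acetonitrile and the energies are given in electronic energy, unless something else is named; a barrier is counted from the separated molecules; the geometries were optimised in that medium too. On the geometries optimised at B3LYP-D3(BJ)/ma-def2-SVP (with p functions on hydrogen), the saddle point's and those of the minima on both sides, the barrier in electronic energy above the separated molecules in a conductor-like polarizable continuum model of acetonitrile comes to 3.4 kcal/mol at B3LYP-D3(BJ)/ma-def2-SVP (with p functions on hydrogen), 4.8 kcal/mol at B3LYP-D3(BJ)/def2-TZVP, 9.7 kcal/mol at PBE0-D3(BJ)/def2-TZVP, 12.0 kcal/mol at ωB97X-D/def2-TZVP and 12.5 kcal/mol at ωB97M-V/def2-TZVP. The blind forecast of 22.0 kcal/mol for the barrier in electronic energy above the separated molecules at ωB97M-V/def2-TZVP//B3LYP-D3(BJ)/ma-def2-SVP (with p functions on hydrogen) in a conductor-like polarizable continuum model of acetonitrile lies 9.5 kcal/mol over the calculated value. Over the whole step the calculation arrives at a reaction energy of -7.7 kcal/mol in electronic energy between the separate, relaxed molecules of the two sides at ωB97M-V/def2-TZVP//B3LYP-D3(BJ)/ma-def2-SVP (with p functions on hydrogen) in a conductor-like polarizable continuum model of acetonitrile. As for the medium, going from the gas phase to a conductor-like polarizable continuum model of acetonitrile at B3LYP-D3(BJ)/ma-def2-SVP (with p functions on hydrogen), both on the geometries optimised in a conductor-like polarizable continuum model of acetonitrile, in electronic energy, lowers the barrier, counted from the separated molecules, by 10.1 kcal/mol.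

The saddle point itself has a single imaginary frequency of 167i cm-1. The motion in that mode is shared between the two bonds on the drawn reaction: of the stretching of the two forming and breaking bonds in the imaginary mode, S6-C3 makes up 53%, and of the stretching of the two forming and breaking bonds in the imaginary mode, C3-Br7 makes up 47%. The new bond ends at S6-C3 measuring 1.88 Å at the product end of the path, and the optimised saddle point has S6-C3 measuring 2.86 Å at the transition state. The forecast of 2.45 Å for S6-C3 is 0.41 Å shorter than the calculated value. The bond to bromine begins at C3-Br7 measuring 2.05 Å at the reactant end of the path and stands at C3-Br7 measuring 2.75 Å at the transition state. The forecast of 2.45 Å for C3-Br7 is 0.30 Å shorter than the calculated value.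

The electronic picture comes next, and charges are IAO charges and bond orders are Wiberg bond orders in the IAO basis, at B3LYP-D3(BJ)/ma-def2-SVP (with p functions on hydrogen). On the sulfur the calculation places a charge of 0.04 e on S6 at the reactant end of the path and then a charge of 0.18 e on S6 at the transition state. The bromine carries a charge of -0.20 e on Br7 at the reactant end of the path and then a charge of -0.73 e on Br7 at the transition state. Between the two molecules, partner A has given up 0.18 e of charge at the transition state, and partner B has taken up 0.18 e of charge at the transition state. How far have the two bonds come at the saddle point? The structure there has S6-C3 with a bond order of 0.18 at the transition state and C3-Br7 with a bond order of 0.30. S6-C3 has made 20% of its change in bond order, while C3-Br7 has made 67% of its change in bond order. On average the two forming and breaking bonds stand at 44% of their change in bond order, alongside a synchronicity of 0.46 at the transition state. The blind forecast that the transition state would be central holds: this is a central transition state.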